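Before any calculation, a forecaster got the drawn structures, the list of bonds that change, the level and the medium, and not a single number from the calculation. The reaction as drawn is `[OH:5][CH2:7][OH:1].CC[C:4](C)=[CH2:3]>>[O:5]=[CH2:7].CC[C:4](C)([OH:1])[CH3:3]`. Partner A is `[OH:5][CH2:7][OH:1]`, which bears O1, O5, C7 and H5, and partner B is `[CH2:3]=[C:4](C)CC`, which bears C3 and C4.

Read the drawing the way you would read any scheme. In partner A one carbon, C7, carries two hydroxyl groups, one on O1 and one on O5, and H5 is the hydrogen on O5. Partner B is an alkene with a methylene end at C3, and its other end, C4, carries a methyl and an ethyl group. Two bonds form, H5-C3 and O1-C4. Two bonds break, O5-H5 and C7-O1. C7-O5 rises to a double bond, which gives formaldehyde. C4-C3 drops to a single bond, which leaves a tertiary alcohol with its hydroxyl group on C4. In effect the elements of water move from one partner to the other. The reacting atoms O5, H5, C3, C4, O1 and C7 form a ring of six atoms at the transition state.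

The forecaster pictured a single cyclic transfer with partner A as the water carrier. It reasoned that three things should cost energy: a hydrogen passing between oxygen and carbon, a strong carbon-oxygen single bond breaking, and the loss of the alkene. The forecaster inferred a figure for the barrier from those costs. It thought that forming the tertiary alcohol should outweigh the cost of taking water off partner A. The forecaster concluded that the transition state would be central. It reasoned that a positive charge should develop on C4 when H5 arrives at C3. The forecaster expected the two alkyl groups on C4 to steady that charge. It reasoned that C7 should gain carbonyl character with O5 and push electrons into the breaking bond. The forecaster expected C7-O1 to be clearly stretched at the transition state, and it expected O1-C4 to be still long. It guessed a length for each of these two bonds.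

Now to the calculation. The path runs in one stage, and the transition state has a single imaginary frequency of 909i cm-1. That mode tells you which atoms are moving at the top of the path. Of the stretching of the four forming and breaking bonds in the imaginary mode, O5-H5 makes up 54%, and of the stretching of the four forming and breaking bonds in the imaginary mode, H5-C3 makes up 38%. Of the stretching of the four forming and breaking bonds in the imaginary mode, O1-C4 makes up 5%, and of the stretching of the four forming and breaking bonds in the imaginary mode, C7-O1 makes up 3%.

Next, the geometry, beginning with O1, the oxygen that changes carbons. The alcohol carries O1-C4 measuring 1.44 Å at the product end of the path, and the optimised transition state has O1-C4 measuring 2.00 Å at the transition state. The forecast of 2.15 Å for O1-C4 was 0.15 Å too long, which counts as a hit. Partner A starts with C7-O1 measuring 1.41 Å at the reactant end of the path, and the transition state has C7-O1 measuring 1.58 Å at the transition state. On the bond it leaves, the forecast of 1.85 Å for C7-O1 was 0.27 Å too long. The hydrogen gets its own look. Partner A starts with O5-H5 measuring 0.97 Å at the reactant end of the path, and the transition state has O5-H5 measuring 1.42 Å at the transition state. At that same point the calculation has H5-C3 measuring 1.25 Å, and the alcohol carries H5-C3 measuring 1.10 Å at the product end of the path.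

Lengths are one measure, and bond orders are another. By bond order is meant the Wiberg bond order in the IAO basis, by charge the IAO charge, at B3LYP-D3(BJ)/def2-SVP. The two bonds that form come out with H5-C3 with a bond order of 0.59 at the transition state and O1-C4 with a bond order of 0.38. The two that break come out with O5-H5 with a bond order of 0.28 and C7-O1 with a bond order of 0.70. H5-C3 has made 60% of its change in bond order, and O1-C4 has made 41% of its change in bond order. O5-H5 has made 65% of its change in bond order, and C7-O1 has made 29% of its change in bond order. On average the four forming and breaking bonds stand at 49% of their change in bond order, and the step has a synchronicity of 0.81 at the transition state.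

Where does that put the transition state on the road from reactants to products? The blind forecast that the transition state would be central holds: the transition state is central.

That leaves the energy. Energies are given in electronic energy at ωB97M-V/def2-TZVP//B3LYP-D3(BJ)/def2-SVP in the gas phase, unless something else is named, and a barrier is counted from the separated molecules. The step as a whole has a reaction energy in electronic energy between the separate, relaxed molecules of the two sides at ωB97M-V/def2-TZVP//B3LYP-D3(BJ)/def2-SVP in the gas phase that comes to -2.7 kcal/mol. The orbitals of the two partners come next. Partner A has the HOMO of partner A at -7.7 eV at B3LYP-D3(BJ)/def2-SVP and the LUMO of partner A at 1.4 eV at B3LYP-D3(BJ)/def2-SVP. Partner B has the HOMO of partner B at -6.7 eV at B3LYP-D3(BJ)/def2-SVP and the LUMO of partner B at 0.5 eV at B3LYP-D3(BJ)/def2-SVP. The gap from the HOMO of partner A to the LUMO of partner B at B3LYP-D3(BJ)/def2-SVP, 8.1 eV, and the gap from the HOMO of partner B to the LUMO of partner A at B3LYP-D3(BJ)/def2-SVP, 8.2 eV, are about the same. Then there is the price of bending both molecules into shape. The electronic distortion energy of partner B at B3LYP-D3(BJ)/def2-SVP in the gas phase, 24.1 kcal/mol, is smaller than that of partner A, 61.5 kcal/mol. The 61.5 kcal/mol of electronic energy to distort partner A, the 24.1 kcal/mol of electronic energy to distort partner B and the electronic interaction energy of -46.8 kcal/mol between them add up to the barrier of 38.8 kcal/mol in electronic energy above the separated molecules at B3LYP-D3(BJ)/def2-SVP in the gas phase. The climb comes out as a 46.5 kcal/mol barrier in electronic energy above the separated molecules at ωB97M-V/def2-TZVP//B3LYP-D3(BJ)/def2-SVP in the gas phase. The blind forecast of 39.0 kcal/mol for the barrier in electronic energy above the separated molecules at ωB97M-V/def2-TZVP//B3LYP-D3(BJ)/def2-SVP in the gas phase was 7.5 kcal/mol too low.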